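Which bonds have to be made and broken to get from one side to the other of `C[C@:1]1(c2ccc(F)cc2)[CH:9]=[CH:3][O:7]1>>C/[C:1](c1ccc(F)cc1)=[CH:9]/[CH:3]=[O:7]`?

The step drawn here, read from left to right, is a four-electron ring opening of a 2H-oxete.

O7-C1 breaks. No pair of atoms that stood apart in the reactant becomes bonded on the product side. O7-C3, a single bond on the left, rises to a double bond, the carbonyl group of the product. C9-C1 rises to a double bond as well, and C3-C9, the double bond of the reactant, drops to a single bond.

Now the molecules themselves. The reactant is a four-membered ring of three carbons and one oxygen, with a carbon-carbon double bond inside the ring. The product is an open chain, an unsaturated aldehyde whose two double bonds are joined through a single bond. In the reactant, C1 carries a methyl group and a phenyl ring with fluorine para to the point of attachment, and it is drawn with a defined configuration. C9 and C3 each carry one hydrogen. In the product, C3 is the aldehyde carbon. The methyl group on C1 is drawn across the C9-C1 double bond from C3, and the aryl ring on the same side as C3.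

The comparison is of electronic energies in the gas phase; both levels are run on one set of geometries, from B3LYP-D3(BJ)/def2-SVP; by reaction energy is meant the difference between the reactant and the product, each at its lowest located minimum.

At B3LYP-D3(BJ)/def2-SVP this step's reaction energy is -28.6 kcal/mol; at ωB97M-V/def2-TZVP it is -24.2 kcal/mol, a shift of +4.4 kcal/mol.

Among the 319 steps counted for this class, the same change of level shifts the reaction energy by +4.3 kcal/mol in the median, by +2.6 kcal/mol to +5.8 kcal/mol in eight of ten; this step, one of those counted, lies inside that span.

For a further step in this class, the reaction energy at ωB97M-V/def2-TZVP is estimated as the one at B3LYP-D3(BJ)/def2-SVP plus 4.3 kcal/mol, give or take 1.7 kcal/mol (how far that span reaches from its median); the margin tells how well the one level can stand in for the other in this class, not how accurate either is.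

Worked on this step, -28.6 kcal/mol plus 4.3 kcal/mol makes -24.3 kcal/mol, against -24.2 kcal/mol at ωB97M-V/def2-TZVP, 0.1 kcal/mol away, inside the margin.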